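`CC[C@@H]1[C@@H](C(=O)OC)[C@:4]2(C)[N:6]=[CH:3][C@H:7]1[N:8]=[N:5]2>>CC[C@@H]1[C@@H](C(=O)OC)[C:4](C)=[N:6][CH:3]=[CH:7]1.[N:8]#[N:5]`

`COC(=O)[C@H]1[C@H](C(F)(F)F)[C@@H:7]2[CH:3]=[N:6][C@@:4]1(C)[N:5]=[N:8]2>>COC(=O)[C@H]1[C@H](C(F)(F)F)[CH:7]=[CH:3][N:6]=[C:4]1C.[N:8]#[N:5]`

Taken from left to right as drawn, each of the two reactions is a retro-Diels-Alder loss of dinitrogen from the bridged adduct of an azine and an alkene or allene.

In the ethyl member and in the trifluoromethyl member alike, the labelled atoms are connected in the same way on each side. The left-hand side is a single bridged molecule with C4 and C7 as its bridgeheads, joined by three bridges: N5 and N8, doubly bonded to each other; N6 and C3, also doubly bonded to each other; and two unlabelled ring carbons, one bearing the ester group and the other bearing the group that differs. C4 also carries a methyl group. The right-hand side holds two separate molecules: dinitrogen and a six-membered ring that contains one nitrogen atom.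

The bonds C4-N5 and N8-C7 are gone from the right-hand side. N5-N8 rises to a triple bond. C3-N6 drops to a single bond. C4-N6 rises to a double bond, and C7-C3 rises to a double bond.

The one group that is changed stands on the unlabelled ring carbon bonded to C7: an ethyl group in the ethyl member, a trifluoromethyl group in the trifluoromethyl member. On the left-hand side, that carbon is next to the bridgehead C7. On the right-hand side, it is next to C7 again, now a doubly bonded ring carbon. The group therefore stands next to an atom whose bonds change, on neither side on such an atom itself.

For both members the reaction energy is taken between the separate, relaxed molecules of the two sides, right-hand side less left-hand side; reaction energies are ranked with their signs, the more negative being the lower, and not ranked at 1.0 kcal/mol or less apart; what is compared throughout is the reaction energy at B3LYP-D3(BJ)/def2-SVP in the gas phase; reactants and products keep the structures optimised at B3LYP-D3(BJ)/def2-SVP, where their harmonic frequencies are computed as well; the conditions behind a free energy are an ideal gas at 1 atm for each molecule, and 298.15 K; both reactions split one molecule into two; the entropy gained with the new free motion enters only the free energy, with a minus sign. In electronic energy the reaction energy of the ethyl member is -31.7 kcal/mol and that of the trifluoromethyl member -33.1 kcal/mol: a difference of 1.4 kcal/mol, and the trifluoromethyl member lies lower. Taken in free energy, the reaction energy is -46.7 kcal/mol in the ethyl member's case and -48.5 kcal/mol in the trifluoromethyl member's; the trifluoromethyl member's reaction energy is the lower of the two, by 1.8 kcal/mol. The difference, the trifluoromethyl member's reaction energy less the ethyl member's, is what a formal exchange would cost or give: the trifluoromethyl member's reaction forwards together with the ethyl member's backwards. On going from electronic energy to free energy the reaction energy of the ethyl member shifts by -15.0 kcal/mol, the one of the trifluoromethyl member by -15.4 kcal/mol; the difference was -1.4 kcal/mol and becomes -1.8 kcal/mol: a change of 0.4 kcal/mol. Within the class (416 counted pairs from 385 reactions), a reaction energy shifts by 15.3 kcal/mol in the median, a difference by 0.2 kcal/mol (sizes only); eight in ten differences change by 0.4 kcal/mol at most; a lower member can be named in electronic energy in 191 pairs: in free energy the same member is lower in 174, the other in none, and the call is too close in 17; this pair was itself counted for the class. Given a further pair from this class, carry the difference in electronic energy over unchanged; eight times out of ten the difference in free energy lies within 0.4 kcal/mol of that; in 174 of the 191 ranked pairs the lower member stays the same; a difference changes by 0.2 kcal/mol in the median, a reaction energy on its own shifts by 15.3 kcal/mol: at least twice as much; the 0.4 kcal/mol reflects how the differences scatter, not how accurate the harmonic treatment is. In this pair the difference changes by 0.4 kcal/mol, within the rule's 0.4 kcal/mol; the trifluoromethyl member stays the lower member, in electronic energy and in free energy.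

How often such an estimate holds was counted on some computed cases of the class; for further cases it may hold less often.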